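The problem as it is set. Given `C[CH:8]=[O:3].C[O:2][CH3:4]>>C[O:2][CH:8](C)[O:3][CH3:4]`, how high is the barrier, and which of the two forming bonds, O2-C8 or C4-O3, is further along at the transition state? The convention of the answer: the level is B3LYP-D3/TZVP in the gas phase and the energies are given in electronic energy, unless something else is named; a barrier is counted from the separate reactants, each as the data set optimised it on its own. The saddle point and the energies, at B3LYP-D3/TZVP, come from the RGD1 data set, which assigned the saddle point to this reaction with a trained classifier and reports no path followed from it at a DFT level; ours, on the data set's geometries, are the bond orders and charges, at B3LYP-D3(BJ)/def2-SVP.

I read the structures. One reactant is `C[CH:8]=[O:3]`, with C8 double-bonded to O3. The other is `C[O:2][CH3:4]`, with O2 carrying the methyl carbon C4. The product is `C[O:2][CH:8](C)[O:3][CH3:4]`, a single molecule. In it C8 carries both oxygens, and C4 sits on O3.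

I list the bonds. O2-C8 forms. C4-O3 forms. C4-O2 breaks. C8-O3 drops to a single bond. The four reacting atoms are O2, C8, O3 and C4, so the transition state is a ring of four atoms. That much I commit to.

Now, what would one expect from the structures alone? The forecaster reasoned that a ring of four keeps the two oxygens close together. It reasoned that the methyl carbon could therefore not be handed over in a straight line. The forecaster judged the ether oxygen to be a weak, neutral nucleophile toward a carbonyl group that has no acid to help it. It thought that the charge separation building up between the two oxygens would be poorly stabilised without a medium around it. The barrier was expected to be very high on these counts.

I take the height next. The calculation gives a 63.0 kcal/mol barrier in electronic energy at B3LYP-D3/TZVP in the gas phase (above the separate reactants, each as the data set optimised it on its own). On the barrier: the blind forecast of 48.0 kcal/mol for the barrier in electronic energy at B3LYP-D3/TZVP in the gas phase (above the separate reactants, each as the data set optimised it on its own) lies 15.0 kcal/mol under the calculated value.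

I want both sides of the step. The calculation gives a -9.7 kcal/mol reaction energy in electronic energy at B3LYP-D3/TZVP in the gas phase (between the molecules of the two sides, each as the data set optimised it on its own). For the way back it gives a reverse barrier in electronic energy at B3LYP-D3/TZVP in the gas phase (above the product as the data set optimised it on its own) that comes to 72.7 kcal/mol.

Now the geometry of the ring. The forecaster thought that a weak nucleophile would stand at a long distance from the carbonyl carbon. It pictured that carbon as still nearly planar, so the new bond to the ether oxygen should be long. The breaking bond of the methyl carbon was expected to be stretched beyond a normal single bond.

The saddle point of the calculation shows lengths of 1.54 Å for O2-C8 and 2.12 Å for C4-O3 and 1.99 Å for C4-O2 at the transition state. On the forming bond at the carbonyl carbon: the forecast of 1.90 Å for O2-C8 is 0.36 Å longer than the calculated value. On the breaking bond: the forecast of 1.95 Å for C4-O2 is 0.04 Å shorter than the calculated value and counts as a hit.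

How far has each forming bond come? I need a measure for that: bond orders are Wiberg bond orders in the IAO basis and charges are IAO charges, at B3LYP-D3(BJ)/def2-SVP on the data set's geometries. The calculation finds an O2-C8 bond order of 0.73 at the transition state and a C4-O3 bond order of 0.42. As shares of the change: O2-C8 has made 77% of its change in bond order, and C4-O3 has made 44% of its change in bond order. For the breaking bond, C4-O2 has made 58% of its change in bond order. The old carbonyl bond shows a C8-O3 bond order of 1.22.

What about the charges on the two oxygens? The calculation puts -0.57 e on O3 and -0.32 e on O2.

One question is left, the character of the saddle point as a whole. The calculation gives a synchronicity of 0.85 at the transition state, and this is a central transition state.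

The answer: a barrier of 63.0 kcal/mol in electronic energy at B3LYP-D3/TZVP in the gas phase (above the separate reactants, each as the data set optimised it on its own); O2-C8 further along than C4-O3 at the transition state.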